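In `C[C:8]1=[CH:11][CH2:9][CH2:13][CH:5]=[C:1]1c1ccncc1.Cl[C:4]#[CH:7]>>C[c:8]1[cH:11][cH:9][cH:13][cH:5][c:1]1-c1ccncc1.Cl[CH:4]=[CH2:7]`, the bonds to be made are H9-C7 and H13-C4, and the bonds to be broken are H9-C9 and C13-H13. As drawn, from left to right, this step is a transfer of two hydrogens from a cyclohexadiene to an alkyne, drawn as one step.

Read the drawing as a chemist planning a reaction. The donor of the hydrogens is a ring of six carbons, with a methyl group on C8 and a pyridine ring on the neighbouring C1. C9 and C13 sit next to each other in that ring, and each gives up one hydrogen. C9-C13 gains double-bond character, and the ring ends up as a benzene ring. The other partner is chloroacetylene, with the chlorine on C4. H13 lands on that same carbon and the former H9 on C7. C7-C4 is a triple bond on the left and a double bond on the right, and the product is vinyl chloride.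

The saddle point and the minima on both sides were optimised at B3LYP-D3(BJ)/def2-SVP, and every other level here is a single point on those geometries. How high is the barrier to this transfer? How far does the number differ from level to level? A barrier on a page is always a barrier at some level, and I want to see each one before I plan around it.

For what follows, energies are given in electronic energy at B3LYP-D3(BJ)/def2-SVP in the gas phase and a barrier is counted from the separated molecules, unless something else is named. The geometry's own level gives a 22.4 kcal/mol barrier in electronic energy above the separated molecules at B3LYP-D3(BJ)/def2-SVP in the gas phase. The first single point gives a 23.0 kcal/mol barrier in electronic energy above the separated molecules at PBE0-D3(BJ)/def2-TZVP//B3LYP-D3(BJ)/def2-SVP in the gas phase. The second single point gives a 30.2 kcal/mol barrier in electronic energy above the separated molecules at ωB97X-D/6-311+G(d,p)//B3LYP-D3(BJ)/def2-SVP in the gas phase.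

Now the two ends of the reaction. For the change from left to right, the calculation has a reaction energy that comes to -60.5 kcal/mol in electronic energy between the separate, relaxed molecules of the two sides at B3LYP-D3(BJ)/def2-SVP in the gas phase. The first single point yields a reaction energy that comes to -59.3 kcal/mol in electronic energy between the separate, relaxed molecules of the two sides at PBE0-D3(BJ)/def2-TZVP//B3LYP-D3(BJ)/def2-SVP in the gas phase. The second single point yields a reaction energy that comes to -58.5 kcal/mol in electronic energy between the separate, relaxed molecules of the two sides at ωB97X-D/6-311+G(d,p)//B3LYP-D3(BJ)/def2-SVP in the gas phase.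

Back to the barrier, with each single point set against the geometry's own level. From B3LYP-D3(BJ)/def2-SVP to PBE0-D3(BJ)/def2-TZVP//B3LYP-D3(BJ)/def2-SVP the barrier, counted from the separated molecules, moves by 0.6 kcal/mol: the two values count as about the same; both barriers are in electronic energy in the gas phase. From B3LYP-D3(BJ)/def2-SVP to ωB97X-D/6-311+G(d,p)//B3LYP-D3(BJ)/def2-SVP the barrier, counted from the separated molecules, rises by 7.8 kcal/mol; both barriers are in electronic energy in the gas phase.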